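`O=c1o[cH:5][cH:3][cH:6][cH:2]1.C/[CH:7]=[CH:9]/[N+](=O)[O-]`

What stays the same in both reactions is the six-membered ring `O=c1o[cH:5][cH:3][cH:6][cH:2]1`, with its ring oxygen bonded to C5 and its carbonyl carbon bonded to C2. Also common to both is the alkene partner's methyl group on C7, and so are the two bonds that form, C2-C9 and C5-C7. The nitro member runs as `O=c1o[cH:5][cH:3][cH:6][cH:2]1.C/[CH:7]=[CH:9]/[N+](=O)[O-]>>C[C@H:7]1[C@H:5]2OC(=O)[C@H:2]([CH:6]=[CH:3]2)[C@@H:9]1[N+](=O)[O-]`, the methyl member as `O=c1o[cH:5][cH:3][cH:6][cH:2]1.C/[CH:9]=[CH:7]/C>>C[C@@H:9]1[C@H:2]2C(=O)O[C@H:5]([CH:3]=[CH:6]2)[C@H:7]1C`. In each product, C2 and C5 are linked by three bridges: C6 and C3; the carbonyl carbon and the ring oxygen; C9 and C7. As drawn, C6-C3 rises to a double bond, while C2-C6, C3-C5 and C9-C7 each drop to a single bond.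

What differs is the group on C9. In one member this is a nitro group, whose nitrogen bears a positive formal charge and is bonded directly to C9; in the other it is a methyl group, with no formal charge. The change therefore sits directly on an atom that gains a bond, and C7, which gains the other new bond, is its neighbour. How high is the barrier with each group? Do the transition states differ at C2-C9, at C5-C7, or at both? What charge sits on the reacting atoms?

For the energies, energies are given in electronic energy at ωB97M-V/def2-TZVP//B3LYP-D3(BJ)/def2-SVP in the gas phase, unless something else is named, and a barrier is counted from the separated molecules. From the methyl member to the nitro member the barrier in electronic energy above the separated molecules at ωB97M-V/def2-TZVP//B3LYP-D3(BJ)/def2-SVP in the gas phase goes down by 2.9 kcal/mol, from 21.8 kcal/mol to 18.9 kcal/mol. For the same two members, the barrier in electronic energy above the separated molecules at B3LYP-D3(BJ)/def2-SVP in the gas phase for the methyl member, 17.9 kcal/mol, is higher than that for the nitro member, 14.2 kcal/mol.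

Now to the transition states themselves. By bond order is meant the Wiberg bond order in the IAO basis, by charge the IAO charge, at B3LYP-D3(BJ)/def2-SVP. The transition state of the methyl member is early, and the transition state of the nitro member is central.

The group was exchanged on C9, and the bond to ask about next is C2-C9. Read across the pair, the two members are about the same in the C2-C9 distance, the charge on C5, the charge on C9 and the charge on C7, all at the transition state. Within each member, the two new bonds can be set side by side: C2-C9 at the transition state of the methyl member, 2.29 Å, is longer than C5-C7, 2.14 Å, and C5-C7 at the transition state of the nitro member, 2.08 Å, is shorter than C2-C9, 2.27 Å. The bond at the neighbouring atom C7 remains to be compared across the pair. C5-C7 at the transition state of the methyl member, 2.14 Å, is longer than that bond at the transition state of the nitro member, 2.08 Å. The ring carbon that meets C9 is C2, and there the computed structures part: the charge on C2 at the transition state of the methyl member, -0.20 e, is more negative than that at the transition state of the nitro member, -0.17 e.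

Where does each step end? The methyl member comes to a reaction energy for the methyl member of -30.3 kcal/mol in electronic energy between the separate, relaxed molecules of the two sides at ωB97M-V/def2-TZVP//B3LYP-D3(BJ)/def2-SVP in the gas phase. The nitro member comes to a reaction energy for the nitro member of -29.3 kcal/mol in electronic energy between the separate, relaxed molecules of the two sides at ωB97M-V/def2-TZVP//B3LYP-D3(BJ)/def2-SVP in the gas phase.

Does the barrier go along with the C5-C7 distance at the transition state in this pair?

In this pair the lower barrier in electronic energy above the separated molecules at ωB97M-V/def2-TZVP//B3LYP-D3(BJ)/def2-SVP in the gas phase goes with the shorter C5-C7 distance at the transition state.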